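Let us put the step on the board: `Cc1ccc([C:5]#[N+:4][N-:3]C)cc1.C[N:2]=[CH2:9]>>Cc1ccc([C:5]2=[N:4][N:3](C)[CH2:9][N:2]2C)cc1`.

Two bonds have to be made, C5-N2 and N3-C9, and no bond in the drawing comes apart entirely. C5-N4 drops from a triple to a double bond. N2-C9 drops to a single bond.

Now we read the two partners. On the left, C5 carries the aryl ring and is triply bonded to N4, which bears the formal positive charge. N3 is bonded to N4, bears the formal negative charge and has a methyl group. On the right, N2 has a methyl group and a double bond to C9, a methylene end. Joining C5 to N2 and N3 to C9 closes a ring of five atoms in the drawn product, running C5, N4, N3, C9, N2. The formal charges are gone from that drawing, and C9 now stands as a ring methylene between N3 and N2.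

As drawn, from left to right, this step is a 1,3-dipolar cycloaddition of a nitrile imine to an imine.

The structures come from a single source: the saddle point and the minima on both sides are optimised at B3LYP-D3(BJ)/def2-SVP, and each other level here is a single point on those structures. So what stands open? How high is this saddle point at each level? How far does each value lie from the one at the geometry's own level? And what separates the two ends of the path?

The setting, unless another is named: electronic energy, B3LYP-D3(BJ)/def2-SVP, the gas phase, with a barrier measured from the complex of the two partners.

We begin with the geometry's own level, which has a barrier that comes to 6.5 kcal/mol above the complex of the two partners, in electronic energy at B3LYP-D3(BJ)/def2-SVP in the gas phase. The first single point gives a barrier that comes to 5.9 kcal/mol above the complex of the two partners, in electronic energy at B3LYP-D3(BJ)/6-31G(d)//B3LYP-D3(BJ)/def2-SVP in the gas phase. With another functional on that same basis set, we write down a barrier that comes to 8.5 kcal/mol above the complex of the two partners, in electronic energy at M06-2X/6-31G(d)//B3LYP-D3(BJ)/def2-SVP in the gas phase. The last single point, where functional and basis set are both different again, brings a barrier that comes to 9.2 kcal/mol above the complex of the two partners, in electronic energy at ωB97X-D/6-311+G(d,p)//B3LYP-D3(BJ)/def2-SVP in the gas phase.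

Now the two ends of the path, in the same sequence of levels. The geometry's own level has a -54.0 kcal/mol reaction energy between the minima at the two ends of the path, in electronic energy at B3LYP-D3(BJ)/def2-SVP in the gas phase. The first single point gives a -53.6 kcal/mol reaction energy between the minima at the two ends of the path, in electronic energy at B3LYP-D3(BJ)/6-31G(d)//B3LYP-D3(BJ)/def2-SVP in the gas phase. The next entry on the board is a -61.8 kcal/mol reaction energy between the minima at the two ends of the path, in electronic energy at M06-2X/6-31G(d)//B3LYP-D3(BJ)/def2-SVP in the gas phase. The last one is a -60.1 kcal/mol reaction energy between the minima at the two ends of the path, in electronic energy at ωB97X-D/6-311+G(d,p)//B3LYP-D3(BJ)/def2-SVP in the gas phase.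

We return to the saddle point and set each single point against the geometry's own level, taking them in the same sequence. With B3LYP-D3(BJ)/def2-SVP as the reference, B3LYP-D3(BJ)/6-31G(d)//B3LYP-D3(BJ)/def2-SVP moves the barrier, counted from the complex of the two partners, by no more than 0.6 kcal/mol, in electronic energy in the gas phase: the two values count as about the same. For the second single point, with B3LYP-D3(BJ)/def2-SVP as the reference, M06-2X/6-31G(d)//B3LYP-D3(BJ)/def2-SVP gives a barrier, counted from the complex of the two partners, that is 2.0 kcal/mol higher, in electronic energy in the gas phase. And for the third, with B3LYP-D3(BJ)/def2-SVP as the reference, ωB97X-D/6-311+G(d,p)//B3LYP-D3(BJ)/def2-SVP gives a barrier, counted from the complex of the two partners, that is 2.7 kcal/mol higher, in electronic energy in the gas phase.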